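Here are the bonds you have to make and break: in `c1cc(/[CH:1]=[CH:5]/[CH2:3][SiH3:7])co1>>c1cc([C@@H:1]([SiH3:7])[CH:5]=[CH2:3])co1`, Si7-C1 forms and Si7-C3 breaks. Read the two sides against each other and you see more. C5-C1 drops to a single bond and C3-C5 rises to a double bond. The silyl group leaves C3 and ends up on C1, the carbon that carries the furan ring. As drawn, from left to right, this step is a 1,3-silyl shift of an allylsilane.

What do you want to know about this step? How high is its barrier, of course. But one saddle point can be quoted as several correct numbers, and that raises a second question: which number do you mean when you say "the barrier"?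

We need a convention before we can talk about energies. Here it is: what follows is electronic energy at ωB97M-V/def2-TZVP on geometries from B3LYP-D3(BJ)/def2-SVP in the gas phase wherever nothing else is named, with each barrier counted from the reactant at its lowest located minimum. Start with the bare quantity. The calculation gives a 49.1 kcal/mol barrier in electronic energy above the reactant at its lowest located minimum at ωB97M-V/def2-TZVP//B3LYP-D3(BJ)/def2-SVP in the gas phase. What happens when you move on to the next kind of energy? Bring in zero-point energy, and you get a 47.9 kcal/mol barrier in electronic energy with zero-point energy above the reactant at its lowest located minimum at ωB97M-V/def2-TZVP//B3LYP-D3(BJ)/def2-SVP in the gas phase. Go on to enthalpy, and you read a 47.4 kcal/mol barrier in enthalpy above the reactant at its lowest located minimum at ωB97M-V/def2-TZVP//B3LYP-D3(BJ)/def2-SVP in the gas phase. And free energy? The harmonic treatment yields a 48.9 kcal/mol barrier in free energy (harmonic, 1 atm) above the reactant at its lowest located minimum at ωB97M-V/def2-TZVP//B3LYP-D3(BJ)/def2-SVP in the gas phase. Handle the low modes after Grimme, and the saddle point sits at a 48.7 kcal/mol barrier in free energy (low modes after Grimme, 1 atm) above the reactant at its lowest located minimum at ωB97M-V/def2-TZVP//B3LYP-D3(BJ)/def2-SVP in the gas phase.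

There is one more choice to make. A standard state is the reference concentration or pressure that a free energy is quoted for, and for a dissolved species it is a fixed molarity. On that footing the harmonic treatment comes to a 48.9 kcal/mol barrier in free energy (harmonic, 1 M) above the reactant at its lowest located minimum at ωB97M-V/def2-TZVP//B3LYP-D3(BJ)/def2-SVP in the gas phase. The low-mode treatment comes to a 48.7 kcal/mol barrier in free energy (low modes after Grimme, 1 M) above the reactant at its lowest located minimum at ωB97M-V/def2-TZVP//B3LYP-D3(BJ)/def2-SVP in the gas phase.

Now keep the geometries and change the level. What does the same saddle point look like then? The barrier in electronic energy above the reactant at its lowest located minimum in the gas phase, always with the saddle point and the minima on both sides as optimised at B3LYP-D3(BJ)/def2-SVP, comes to 50.1 kcal/mol at B3LYP-D3(BJ)/def2-SVP, 49.0 kcal/mol at B3LYP-D3(BJ)/def2-TZVP, 47.5 kcal/mol at M06-2X/def2-TZVP, 51.4 kcal/mol at ωB97X-D/def2-SVP and 49.1 kcal/mol at ωB97M-V/def2-TZVP. Measure each of these against the level of the geometry. Stay with the same functional and change the basis set: going from B3LYP-D3(BJ)/def2-SVP to B3LYP-D3(BJ)/def2-TZVP//B3LYP-D3(BJ)/def2-SVP, in electronic energy in the gas phase, lowers the barrier, counted from the reactant at its lowest located minimum, by 1.1 kcal/mol. Change functional and basis set both, and going from B3LYP-D3(BJ)/def2-SVP to M06-2X/def2-TZVP//B3LYP-D3(BJ)/def2-SVP, in electronic energy in the gas phase, lowers the barrier, counted from the reactant at its lowest located minimum, by 2.6 kcal/mol. Keep the basis set and switch the functional: going from B3LYP-D3(BJ)/def2-SVP to ωB97X-D/def2-SVP//B3LYP-D3(BJ)/def2-SVP, in electronic energy in the gas phase, raises the barrier, counted from the reactant at its lowest located minimum, by 1.3 kcal/mol.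

Where does the step lead, then? The step has a reaction energy in electronic energy between the minima at the two ends of the path at B3LYP-D3(BJ)/def2-SVP in the gas phase that comes to 5.5 kcal/mol. The path shows a reaction energy in electronic energy between the minima at the two ends of the path at ωB97M-V/def2-TZVP//B3LYP-D3(BJ)/def2-SVP in the gas phase that comes to 3.6 kcal/mol.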